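How does this ether rearrange, and how high is the barrier for it?

Let us take it slowly and start with the reaction as drawn: `c1ccc(O/[CH:8]=[CH:6]\[CH2:5][O:4][CH:2]=[CH2:7])cc1>>c1ccc(O[C@H:8]([CH2:7][CH:2]=[O:4])[CH:6]=[CH2:5])cc1`. C8 carries one hydrogen and the phenoxy group, attached through its oxygen, and C8 is double-bonded to C6. C6 is joined to the methylene carbon C5, and C5 is bonded to the ether oxygen O4. O4 is bonded to C2, the inner carbon of a vinyl group, and C7 is the methylene end of that group. The double bond between C6 and C8 is drawn cis, with the phenoxy oxygen and C5 on the same side of it. Seen whole, C5, C6 and C8 make up an allyl group on O4, C2 and C7 make up a vinyl group on its other side, and the reactant is an allyl vinyl ether carrying the phenoxy group at C8.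

Now look across the arrow. C7 and C8, the two ends of the chain, are bonded in the product: C7-C8 forms. O4 has parted from C5: O4-C5 breaks. One bond forms and one breaks, and the double bonds change places with them. C2-O4 rises to a double bond, and the product has an aldehyde group at C2. C5-C6 rises to a double bond, and C5 and C6 are now a vinyl group on C8. C7-C2 drops to a single bond, and C6-C8 drops to a single bond. C8 ends up with four different substituents: hydrogen, the phenoxy oxygen, that vinyl group and the methylene carbon C7. The product is drawn as one configuration at this stereocentre. The phenyl ring takes no part, as none of its bonds is among those that change. All these changes belong to one step, and at its transition state the reacting atoms form a ring of six atoms, in a chair shape.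

Energies are electronic, at B3LYP-D3(BJ)/def2-SVP; the barrier is counted from the minimum at the reactant end of the path; each number in a solvent rests on single points at the gas-phase geometries and is set against the gas phase; 0.5 kcal/mol or less counts as about the same. The calculation finds a barrier of 26.2 kcal/mol in the gas phase for this step. With the conductor-like model, acetonitrile lowers the barrier by 1.6 kcal/mol; toluene lowers it by 0.8 kcal/mol. With SMD, acetonitrile lowers the barrier by 1.5 kcal/mol; toluene lowers it by 0.8 kcal/mol. Which of the two continuum models is used, the conductor-like one or SMD, moves the barrier by no more than 0.5 kcal/mol for either solvent. By charge is meant the IAO charge. The labelled atoms are C2, O4, C5, C6, C7 and C8 as drawn: at them C7-C8 forms, O4-C5 breaks, C2-O4 and C5-C6 rise to double bonds, and C7-C2 and C6-C8 drop to single bonds. Signs aside, the labelled atoms bear 0.33 e more charge at the transition state than at the reactant end of the path. In every 100 steps computed alike whose labelled atoms bear over 0.10 e more charge, signs aside, at the transition state, acetonitrile in the conductor-like model lowers the barrier in 64, raises it in 16 and leaves it about the same in 20: this step belongs to the 64 with the lower barrier; in SMD acetonitrile lowers this step's barrier.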